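I start with the drawing: `N#CC[C@@H:8]1[CH:2]=[CH:9][S:6]1>>N#CC/[CH:8]=[CH:2]/[CH:9]=[S:6]`. C8 carries the cyanomethyl group and one hydrogen. C8 is also bonded to S6 and to C2. C2 and C9 each carry one hydrogen, and they share the double bond. S6 closes the loop between C9 and C8. The reactant has a ring of four atoms. The cyano group sits one carbon away from that ring, on the methylene of the side chain. So the ring bears hydrogens and that one side chain, nothing else. I commit to that reading.

Now the right side of the arrow. The ring is gone. The chain runs from the cyanomethyl group through C8, C2 and C9 to S6, and S6 is now a terminal atom. Four bonds go on my list. S6-C8 breaks. Nothing forms as a new bond. S6-C9 rises to a double bond. C2-C8 rises to a double bond. C9-C2 drops to a single bond. The cyanomethyl group stays whole on C8.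

As drawn, from left to right, this step is a four-electron ring opening of a 2H-thiete.

Next I ask what one would expect from the structures alone. The forecaster reasoned that the carbon-sulfur sigma bond would be long and relatively weak. It reasoned that polarizable sulfur would lower the cost of stretching and twisting. The forecaster argued that the open chain should gain conjugation. It argued that a weaker carbon-sulfur pi bond in place of a carbon-carbon pi bond would count against the opening. The cyanomethyl group should do little to the barrier. The forecaster expected a barrier somewhat below that of an all-carbon ring. The forecaster judged the opening to be moderately exothermic. It concluded that the transition state should sit near the middle of the path. It pictured one transition state carrying the path from ring to open chain in a single stage.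

That is the forecast. Now I walk the path, and I need a scale for the heights. What follows is electronic energy at B3LYP-D3(BJ)/def2-SVP in the gas phase wherever nothing else is named, with each barrier counted from the minimum at the reactant end of the path. For the bonds I need a scale too: the charges are IAO charges and the bond orders are of Wiberg's kind, in the IAO basis.

I pick one bond to watch, and it is the one on my list that breaks, S6-C8. Here is where it stands near the start of the stretch: at 3% of the stretch of the path in which the bonds change the electronic energy at B3LYP-D3(BJ)/def2-SVP in the gas phase is 12.2 kcal/mol above the minimum at the reactant end of the path, with S6-C8 at 2.08 Å (bond order 0.92).

Where does the transition state lie? The transition state lies at 55% of the stretch of the path in which the bonds change.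

How high is that saddle point? The climb comes out as a barrier of 22.4 kcal/mol in electronic energy above the minimum at the reactant end of the path at B3LYP-D3(BJ)/def2-SVP in the gas phase. Beside it stands a barrier of 27.9 kcal/mol in electronic energy above the minimum at the reactant end of the path at ωB97M-V/def2-TZVP//B3LYP-D3(BJ)/def2-SVP in the gas phase.

On the height, the blind forecast of 31.0 kcal/mol for the barrier in electronic energy above the minimum at the reactant end of the path at B3LYP-D3(BJ)/def2-SVP in the gas phase lies 8.6 kcal/mol over the calculated value.

I go back to the breaking bond and ask how far along the path its change sits. S6-C8 is half changed at 58% of the stretch of the path in which the bonds change.

The blind forecast that the transition state would be central holds: judged by how far the bond changes have come, the transition state is central.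

As for the shape of the path, the forecast that the path would run in one stage holds: along the path the bonds change in one stage.

One more reading of the same bond remains, on the other side of the saddle point. There I find this: at 97% of the stretch of the path in which the bonds change the electronic energy at B3LYP-D3(BJ)/def2-SVP in the gas phase is 13.7 kcal/mol above the minimum at the reactant end of the path, with S6-C8 at 2.72 Å (bond order 0.19).

The point at 97% of that stretch is not the path's end: its energy stands 22.1 kcal/mol above the minimum at the product end of the path. The calculation gives a reaction energy of -8.4 kcal/mol in electronic energy between the minima at the two ends of the path at B3LYP-D3(BJ)/def2-SVP in the gas phase.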